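Question: for the addition of `[O-][N+]#CC(F)(F)F` to `C=C(SC)C(=O)OC`, describe the step from its structures and state how high the computed barrier is at each of the levels applied to it.

Answer. Start with the groups around the reacting atoms. In `FC(F)(F)[C:8]#[N+:9][O-:7]`, C8 carries the trifluoromethyl group and is drawn with a triple bond to N9, which bears a formal positive charge. N9 is bonded to O7, which bears the formal negative charge and has no other neighbour. In `COC(=O)[C:5](SC)=[CH2:2]`, C5 and C2 are joined by a double bond. C5 carries two groups, the methyl ester and the methylthio group, while C2 is an unsubstituted methylene end. The product is `COC(=O)[C@@:5]1(SC)[C:8](C(F)(F)F)=[N:9][O:7][CH2:2]1`.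

Two bonds form. C8-C5 is a new bond between the carbon that holds the trifluoromethyl group and the carbon that holds the ester and the methylthio group. O7-C2 is a new bond between the terminal oxygen and the methylene end. C8-N9 drops to a double bond, and C5-C2 drops to a single bond. The product as drawn holds a ring of five members, made of C5, C8, N9, O7 and C2, and C5 in it is a stereocentre with four different partners. At the saddle point the reacting atoms form a ring of five atoms, and the ester carbonyl group is s-cis to the reacting C5-C2 double bond.

Two things are open. How high is the barrier? By how much does the number differ when other levels are applied as single points to the saddle point and the minima found at the geometry's own level?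

An energy needs a convention: the level is B3LYP-D3(BJ)/def2-SVP in the gas phase and the energies are given in electronic energy, unless something else is named; a barrier is counted from the separated molecules. With the geometry's own level the step has a barrier in electronic energy above the separated molecules at B3LYP-D3(BJ)/def2-SVP in the gas phase that comes to 8.7 kcal/mol. On the product side it comes with a reaction energy of -44.9 kcal/mol in electronic energy between the separate, relaxed molecules of the two sides at B3LYP-D3(BJ)/def2-SVP in the gas phase.

The levels are now taken in the order of their names. The single point nearest in name gives a barrier in electronic energy above the separated molecules at B3LYP/def2-SVP//B3LYP-D3(BJ)/def2-SVP in the gas phase that comes to 18.1 kcal/mol. As for the shift, set against B3LYP-D3(BJ)/def2-SVP, B3LYP/def2-SVP//B3LYP-D3(BJ)/def2-SVP raises the barrier, counted from the separated molecules, by 9.5 kcal/mol, both in electronic energy in the gas phase. Its product side shows a reaction energy of -35.8 kcal/mol in electronic energy between the separate, relaxed molecules of the two sides at B3LYP/def2-SVP//B3LYP-D3(BJ)/def2-SVP in the gas phase.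

Next in line, the calculation finds a barrier in electronic energy above the separated molecules at PBE0-D3(BJ)/def2-TZVP//B3LYP-D3(BJ)/def2-SVP in the gas phase that comes to 13.6 kcal/mol. Here set against B3LYP-D3(BJ)/def2-SVP, PBE0-D3(BJ)/def2-TZVP//B3LYP-D3(BJ)/def2-SVP raises the barrier, counted from the separated molecules, by 5.0 kcal/mol, both in electronic energy in the gas phase. The accompanying value is a reaction energy of -45.5 kcal/mol in electronic energy between the separate, relaxed molecules of the two sides at PBE0-D3(BJ)/def2-TZVP//B3LYP-D3(BJ)/def2-SVP in the gas phase.

Two levels remain, which share the first part of their names. One of them yields a barrier in electronic energy above the separated molecules at ωB97X-D/6-311+G(d,p)//B3LYP-D3(BJ)/def2-SVP in the gas phase that comes to 14.8 kcal/mol. For it, set against B3LYP-D3(BJ)/def2-SVP, ωB97X-D/6-311+G(d,p)//B3LYP-D3(BJ)/def2-SVP raises the barrier, counted from the separated molecules, by 6.1 kcal/mol, both in electronic energy in the gas phase. It also yields a reaction energy of -47.5 kcal/mol in electronic energy between the separate, relaxed molecules of the two sides at ωB97X-D/6-311+G(d,p)//B3LYP-D3(BJ)/def2-SVP in the gas phase.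

The other returns a barrier in electronic energy above the separated molecules at ωB97X-D/def2-TZVP//B3LYP-D3(BJ)/def2-SVP in the gas phase that comes to 17.8 kcal/mol. With it goes a reaction energy of -43.8 kcal/mol in electronic energy between the separate, relaxed molecules of the two sides at ωB97X-D/def2-TZVP//B3LYP-D3(BJ)/def2-SVP in the gas phase. For the remaining shift, set against B3LYP-D3(BJ)/def2-SVP, ωB97X-D/def2-TZVP//B3LYP-D3(BJ)/def2-SVP raises the barrier, counted from the separated molecules, by 9.2 kcal/mol, both in electronic energy in the gas phase.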